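`C1CC1[N+:8](=[CH2:4])[O-:5].N#CC[CH:9]=[CH2:7]`

Two bonds have to be made in this cycloaddition, C4-C7 and O5-C9, and no bond of either partner is broken outright. The reaction is `C1CC1[N+:8](=[CH2:4])[O-:5].N#CC[CH:9]=[CH2:7]>>N#CC[C@H:9]1[O:5][N:8](C2CC2)[CH2:4][CH2:7]1`. In `C1CC1[N+:8](=[CH2:4])[O-:5]` the methylene carbon C4 is drawn with a double bond to N8, which carries a formal positive charge, a cyclopropyl ring and the negatively charged O5. In `N#CC[CH:9]=[CH2:7]` the terminal methylene C7 is doubly bonded to C9, and C9 bears the methylene group that leads to the cyano group. In the product `N#CC[C@H:9]1[O:5][N:8](C2CC2)[CH2:4][CH2:7]1` the atoms C4, C7, C9, O5 and N8 make up a five-membered ring. C4-N8 drops to a single bond, and C7-C9 drops to a single bond as well. The formal charges on N8 and O5 are gone in the product as drawn. The path treated here is the endo one, and at its saddle point the reacting atoms form a ring of five atoms.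

Several things are left open by the drawings. How high is the barrier? Where on the path does the transition state lie? Do the bond changes come in a single sweep, or is there a pause between them? At what point of the path has each of the two new bonds covered the middle of its change?

Two conventions are needed to follow the path. On the energies, what follows is electronic energy at B3LYP-D3(BJ)/def2-SVP in the gas phase wherever nothing else is named, with each barrier counted from the complex of the two partners. On the bonds, bond orders are Wiberg bond orders in the IAO basis.

The place to begin is the reactant end, where the matter of interest is the separation between the two ends of the nitrone unit and the two alkene carbons. In the calculation, at 3% of the stretch of the path in which the bonds change the electronic energy at B3LYP-D3(BJ)/def2-SVP in the gas phase is 3.2 kcal/mol above the complex of the two partners, with C4-C7 at 2.76 Å (bond order 0.06), O5-C9 at 2.57 Å (0.06).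

The next thing to ask is how the changes are distributed over the path. According to the computed profile, along the path the bonds change in one stage. For the carbon-carbon contact, C4-C7 is half changed at 54% of the stretch of the path in which the bonds change; for the oxygen-carbon contact, O5-C9 is half changed at 61% of that stretch. What these two positions show is all that is claimed here about the pair.

As to the saddle point itself, the transition state lies at 50% of that stretch. A second criterion is available in the bond orders: judged by how far the bond changes have come, the transition state is early.

Beyond the saddle point the quantities to watch are again the two lengths and their bond orders, now on the product side of the profile. There, at 73% of the stretch of the path in which the bonds change the electronic energy at B3LYP-D3(BJ)/def2-SVP in the gas phase is 4.6 kcal/mol above the complex of the two partners, with C4-C7 at 1.81 Å (bond order 0.79), O5-C9 at 1.90 Å (0.62).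

There remains the height of the climb. The optimised structures yield a barrier of 13.8 kcal/mol in electronic energy above the complex of the two partners at B3LYP-D3(BJ)/def2-SVP in the gas phase. Single-point energies on the same geometries lead to a barrier of 17.7 kcal/mol in electronic energy above the complex of the two partners at ωB97M-V/def2-TZVP//B3LYP-D3(BJ)/def2-SVP in the gas phase.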